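`[CH3:9][OH:6].COC[C:1](c1cccc(Cl)c1)=[O:2]`

Which of the bonds H9-C1, H6-O2, H9-C9 and O6-H6 have to be made and which broken in `[CH3:9][OH:6].COC[C:1](c1cccc(Cl)c1)=[O:2]>>[CH2:9]=[O:6].COC[C@H:1](c1cccc(Cl)c1)[OH:2]`?

The step drawn here, read from left to right, is an uncatalysed transfer of two hydrogens from an alcohol to a carbonyl group.

Start with the two that form, H9-C1 and H6-O2, and the two that break, H9-C9 and O6-H6. The alcohol is methanol: C9 carries H9 and two further hydrogens, and O6 carries H6. The carbonyl partner is a ketone, with C1 doubly bonded to O2. Beyond O2, C1 carries a chlorophenyl ring, with the chlorine meta to C1, and a methylene group that leads through an ether oxygen to a methyl group. H9 passes from C9 to C1, and H6 passes from O6 to O2. C9-O6 rises to a double bond, and the methanol becomes formaldehyde. C1-O2 drops to a single bond, and the ketone becomes an alcohol with O2 as its hydroxyl oxygen. C1 then has four different substituents, namely the former H9, O2, the ring and the methylene group, and the product is drawn with one configuration at that centre.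

A solvent model enters by single points alone, on the geometries optimised in the gas phase; every barrier here is an electronic energy at B3LYP-D3(BJ)/def2-SVP; barriers are heights above the separated molecules.

This step has a barrier of 22.1 kcal/mol in the gas phase and one of 23.6 kcal/mol in a conductor-like polarizable continuum model of toluene: a change of +1.5 kcal/mol.

Taking the 249 counted steps of the class together, the shift of the barrier has +1.4 kcal/mol as its median and +1.0 kcal/mol to +1.7 kcal/mol as the span of eight in ten; this step, itself counted, lies within that span.

With a further step of the class in view, the barrier in the gas phase plus 1.4 kcal/mol serves as the estimate of the one in the conductor-like model of toluene, the margin being 0.4 kcal/mol (so far does the span reach from its median); the margin takes up the spread of the shift: how near a continuum model comes to a real solvent is another matter.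

Carried out on this step, the rule gives 22.1 kcal/mol plus 1.4 kcal/mol, that is 23.5 kcal/mol; the barrier computed in the conductor-like model of toluene is 23.6 kcal/mol; the two lie 0.1 kcal/mol apart, inside the margin; the barrier in the gas phase, left as it is, lies 1.5 kcal/mol from the value computed in the conductor-like model of toluene. With the geometries unchanged, a better level, ωB97M-V/def2-TZVP, gives this step a gas-phase barrier of 30.8 kcal/mol.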